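Question: for the step `O=[CH:9][NH:7]N[C:1](=O)[OH:6]>>O=[CH:9][OH:6].O=[C:1]1N[NH:7]1`, how high is the barrier, how long are C9-O6 and C1-O6 at the saddle point, and where on the path does the transition state lie?

The forecaster reasoned that this would be an exchange of partners inside a four-membered arrangement. As drawn, the reactant `O=[CH:9][NH:7]N[C:1](=O)[OH:6]` carries a formyl group on N7 and a carboxyl group on the neighbouring nitrogen. The hydroxyl oxygen O6 sits on C1. C1-O6 breaks and C9-O6 forms, which hands the hydroxyl group over to the formyl carbon and releases `O=[CH:9][OH:6]`. N7-C9 breaks and N7-C1 forms, which closes a three-membered ring of C1 and the two nitrogens, `O=[C:1]1N[NH:7]1`. The reacting atoms C1, O6, C9 and N7 make up the ring of four atoms at the saddle point.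

The forecaster argued that a four-centre exchange of single bonds should be unfavourable on orbital grounds. It reasoned that the two carbonyl groups would give little help, since neither carbon could settle into a stabilised tetrahedral arrangement during a single motion. The forecaster held that closing a three-membered ring around a carbonyl carbon should cost energy, so the step was expected to run uphill. From these points it concluded that the barrier should be very high. The forecaster thought that an uphill step should have a late transition state. It therefore expected oxygen transfer to be past its midpoint, with C1-O6 stretched long and C9-O6 expected to be somewhat the shorter of the two.

Now to what the calculation gives, beginning with geometry. In the reactant the calculation gives C1-O6 measuring 1.35 Å at the reactant end of the path and N7-C9 measuring 1.38 Å. The saddle point shows lengths of 1.56 Å for N7-C1 and 1.65 Å for C9-O6 and 1.88 Å for C1-O6 and 1.62 Å for N7-C9 at the transition state. For the two bonds to oxygen, C9-O6 at the transition state, 1.65 Å, is shorter than C1-O6, 1.88 Å. Once the ring has closed and the acid has been released, the calculation gives N7-C1 measuring 1.38 Å at the product end of the path and C9-O6 measuring 1.35 Å.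

The next question is how far each bond has gone, and here a convention is needed: charges are IAO charges and bond orders are Wiberg bond orders in the IAO basis, at B3LYP-D3(BJ)/def2-SVP. For the two forming bonds, the bond order of N7-C1 at the transition state, 0.66, is larger than that of C9-O6, 0.58. For the two breaking bonds, the bond order of C1-O6 at the transition state, 0.36, is smaller than that of N7-C9, 0.67. Over the whole ring of four atoms, the four forming and breaking bonds have made 56% of their change in bond order on average at the transition state. The calculation also gives a synchronicity of 0.90 at the transition state, and along the path the bonds change in one stage. The charges on the oxygen that is handed over are a charge of -0.49 e on O6 at the reactant end of the path and a charge of -0.55 e on O6 at the transition state.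

The energies come with their convention too: barriers are counted from the minimum at the reactant end of the path; unless something else is named they are given in electronic energy, in the gas phase, at M06-2X/def2-TZVP//B3LYP-D3(BJ)/def2-SVP. For the climb the calculation gives a 93.0 kcal/mol barrier in electronic energy above the minimum at the reactant end of the path at M06-2X/def2-TZVP//B3LYP-D3(BJ)/def2-SVP in the gas phase. For the step from end to end it gives a reaction energy of 48.8 kcal/mol in electronic energy between the minima at the two ends of the path at M06-2X/def2-TZVP//B3LYP-D3(BJ)/def2-SVP in the gas phase.

The verdicts can now be taken item by item. On the height of the climb, the blind forecast of 62.0 kcal/mol for the barrier in electronic energy above the minimum at the reactant end of the path at M06-2X/def2-TZVP//B3LYP-D3(BJ)/def2-SVP in the gas phase came out 31.0 kcal/mol too low. On the place of the saddle point along the path, the blind forecast that the transition state would be late does not hold: this is a central transition state. On the forming bond to oxygen, the blind forecast of 1.85 Å for C9-O6 at the transition state came out 0.20 Å too long. On the breaking bond to oxygen, the forecast of 1.95 Å for C1-O6 came out 0.07 Å too long, which counts as a hit.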